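The forecaster thought at once of a cycloaddition in which a five-membered ring with two conjugated double bonds meets an alkene that carries an amide group. The drawn structures set the frame. Partner A is `[CH:9]1=[CH:8]C[CH:7]=[CH:1]1`, which bears C1, C7, C8 and C9, and partner B is `[CH2:6]=[CH:4]C(N)=O`, which bears C4 and C6. C8 and C7 are the outer carbons of the four-carbon chain C8, C9, C1, C7. C6 is the methylene end of the alkene. C4 bears the amide group. C8-C6 forms and C7-C4 forms, which closes a new ring of six atoms and leaves a bicyclic product, `NC(=O)[C@@H:4]1[CH2:6][C@@H:8]2[CH:9]=[CH:1][C@H:7]1C2`. In the drawn structures C8-C9 drops to a single bond, C1-C7 drops to a single bond, C6-C4 drops to a single bond, and C9-C1 rises to a double bond.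

The forecaster reasoned that the amide group pulls electron density out of the alkene. The barrier should for that reason be lowered relative to a plain alkene, and the forecaster judged its height by what it thought typical for this ring adding to an alkene with one carbonyl group. The forecaster argued that the same group makes C4 and C6 electronically unlike. It reasoned that C6 would carry the largest coefficient of the accepting orbital. The bond to C6 was therefore expected to be the shorter of the two at the saddle point, and the bond to C4 was expected to be the longer one. The forecaster pictured both contacts as still long compared with finished bonds, and it thought the reaction would release much energy. From these two points the forecaster concluded that the saddle point would lie closer to the reactants than to the product.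

The calculation locates an endo saddle point in which the reacting atoms form a ring of six atoms, and the path runs in one stage. The geometry comes before any energy. At the methylene end the optimised structure has C8-C6 measuring 2.10 Å at the transition state. On this length, the forecast of 2.15 Å for C8-C6 is 0.05 Å longer than the calculated value and counts as a hit. At the carbon with the amide group the structure shows C7-C4 measuring 2.37 Å. The forecast of 2.35 Å for C7-C4 is 0.02 Å shorter than the calculated value and counts as a hit. Once the ring is closed, the path ends with C8-C6 measuring 1.56 Å at the product end of the path and C7-C4 measuring 1.58 Å. The motion across the saddle point belongs to a single imaginary frequency of 445i cm-1.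

How the two molecules meet electronically is a question for the frontier orbitals. Here the gap from the HOMO of partner B to the LUMO of partner A at B3LYP-D3(BJ)/def2-SVP, 6.3 eV, is larger than the gap from the HOMO of partner A to the LUMO of partner B at B3LYP-D3(BJ)/def2-SVP, 5.0 eV. What the approach costs each molecule in shape is a separate matter, and the electronic distortion energy of partner B at B3LYP-D3(BJ)/def2-SVP in the gas phase, 9.1 kcal/mol, is smaller than that of partner A, 16.6 kcal/mol. Against these costs stands an electronic interaction energy of -17.6 kcal/mol between the two distorted partners at the transition state at B3LYP-D3(BJ)/def2-SVP in the gas phase.

The height of the saddle point needs a convention: what follows is electronic energy at M06-2X/def2-TZVP on geometries from B3LYP-D3(BJ)/def2-SVP in the gas phase wherever nothing else is named, with each barrier counted from the separated molecules. The product side is reached with a reaction energy in electronic energy between the separate, relaxed molecules of the two sides at M06-2X/def2-TZVP//B3LYP-D3(BJ)/def2-SVP in the gas phase that comes to -27.3 kcal/mol. For the climb, the calculation finds a barrier of 12.5 kcal/mol in electronic energy above the separated molecules at M06-2X/def2-TZVP//B3LYP-D3(BJ)/def2-SVP in the gas phase. As to this height, the blind forecast of 14.0 kcal/mol for the barrier in electronic energy above the separated molecules at M06-2X/def2-TZVP//B3LYP-D3(BJ)/def2-SVP in the gas phase lies 1.5 kcal/mol over the calculated value and counts as a hit.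

There remains the place of the saddle point along the path, which is read from bond orders. A definition is needed here: by bond order is meant the Wiberg bond order in the IAO basis, by charge the IAO charge, at B3LYP-D3(BJ)/def2-SVP. For the bond at the methylene end, C8-C6 has made 45% of its change in bond order at the transition state. For the bond at C4, C7-C4 has made 30% of its change in bond order. Over the pair, on average the two forming bonds stand at 38% of their change in bond order. The bonds within the two molecules are described by a bond order of 1.41 for C9-C1, a bond order of 1.40 for C8-C9 and a bond order of 1.47 for C1-C7. The former alkene bond has a bond order of 1.45 for C6-C4. Concerning the position, the blind forecast that the transition state would be early holds: the saddle point is early.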